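What is the barrier of the step `Fc1cc(F)cc(C[S:8][O:6][CH2:4][C:1]#[CH:9])c1>>Fc1cc(F)cc(C[S@:8]([CH:9]=[C:1]=[CH2:4])=[O:6])c1`, and how does its value depend on the kind of energy and the level of theory?

S8 bears a difluorobenzyl group and is joined to O6. O6 sits on the methylene carbon C4, and C4 sits on the alkyne carbon C1. C1 is triple-bonded to the terminal carbon C9, which carries one hydrogen. As drawn, C9-S8 forms and C4-O6 breaks, while C9-C1 drops to a double bond, C1-C4 rises to a double bond and O6-S8 rises to a double bond. At the transition state, S8, O6, C4, C1 and C9 form a ring of five atoms.

As drawn, from left to right, this step is a [2,3]-sigmatropic rearrangement of a propargylic sulfenate to an allenyl sulfoxide.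

The forecaster expected the cyclic arrangement to be relaxed, but it reasoned that bending the alkyne and stretching C4-O6 should still cost real energy. The forecaster reasoned that the weak sulfur-oxygen single bond should give way to a much stronger sulfur-oxygen linkage. It reasoned that a new carbon-sulfur bond would be gained and that the trade of alkyne for allene should cost little. The reaction should therefore be clearly downhill.

For what follows, the level is ωB97M-V/def2-TZVP//B3LYP-D3(BJ)/def2-SVP in the gas phase and the energies are given in electronic energy, unless something else is named; a barrier is counted from the reactant at its lowest located minimum. The saddle point carries a 24.2 kcal/mol barrier in electronic energy above the reactant at its lowest located minimum at ωB97M-V/def2-TZVP//B3LYP-D3(BJ)/def2-SVP in the gas phase. The blind forecast of 22.0 kcal/mol for the barrier in electronic energy above the reactant at its lowest located minimum at ωB97M-V/def2-TZVP//B3LYP-D3(BJ)/def2-SVP in the gas phase was 2.2 kcal/mol too low.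

Now the kind of energy. The ladder starts with a 22.6 kcal/mol barrier in electronic energy with zero-point energy above the reactant at its lowest located minimum at ωB97M-V/def2-TZVP//B3LYP-D3(BJ)/def2-SVP in the gas phase. Next comes a 22.3 kcal/mol barrier in enthalpy above the reactant at its lowest located minimum at ωB97M-V/def2-TZVP//B3LYP-D3(BJ)/def2-SVP in the gas phase. The following rung is a 23.5 kcal/mol barrier in free energy (harmonic, 1 atm) above the reactant at its lowest located minimum at ωB97M-V/def2-TZVP//B3LYP-D3(BJ)/def2-SVP in the gas phase. The treatment of the low modes brings a 23.1 kcal/mol barrier in free energy (low modes after Grimme, 1 atm) above the reactant at its lowest located minimum at ωB97M-V/def2-TZVP//B3LYP-D3(BJ)/def2-SVP in the gas phase.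

The standard state of a free energy for dissolved molecules is the fixed reference concentration at which each species is counted. On that footing the calculation has a 23.5 kcal/mol barrier in free energy (harmonic, 1 M) above the reactant at its lowest located minimum at ωB97M-V/def2-TZVP//B3LYP-D3(BJ)/def2-SVP in the gas phase, and beside it stands a 23.1 kcal/mol barrier in free energy (low modes after Grimme, 1 M) above the reactant at its lowest located minimum at ωB97M-V/def2-TZVP//B3LYP-D3(BJ)/def2-SVP in the gas phase.

Now hold the geometries fixed and change the method. On the geometries optimised at B3LYP-D3(BJ)/def2-SVP, the saddle point's and those of the minima on both sides, the barrier in electronic energy above the reactant at its lowest located minimum in the gas phase comes to 22.0 kcal/mol at B3LYP-D3(BJ)/def2-SVP, 20.4 kcal/mol at B3LYP-D3(BJ)/6-31G(d), 17.5 kcal/mol at B3LYP-D3(BJ)/def2-TZVP, 27.8 kcal/mol at M06-2X/6-311+G(d,p) and 24.2 kcal/mol at ωB97M-V/def2-TZVP. Each of these can be set beside the geometry's own level. Set against B3LYP-D3(BJ)/def2-SVP, B3LYP-D3(BJ)/6-31G(d)//B3LYP-D3(BJ)/def2-SVP lowers the barrier, counted from the reactant at its lowest located minimum, by 1.6 kcal/mol, both in electronic energy in the gas phase. Likewise, set against B3LYP-D3(BJ)/def2-SVP, B3LYP-D3(BJ)/def2-TZVP//B3LYP-D3(BJ)/def2-SVP lowers the barrier, counted from the reactant at its lowest located minimum, by 4.5 kcal/mol, both in electronic energy in the gas phase. In the same way, set against B3LYP-D3(BJ)/def2-SVP, M06-2X/6-311+G(d,p)//B3LYP-D3(BJ)/def2-SVP raises the barrier, counted from the reactant at its lowest located minimum, by 5.8 kcal/mol, both in electronic energy in the gas phase.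

Solvent comes last. Going from the gas phase to a conductor-like polarizable continuum model of acetonitrile at B3LYP-D3(BJ)/def2-SVP, in electronic energy, moves the barrier, counted from the reactant at its lowest located minimum, by 0.2 kcal/mol, which counts as about the same, and going from the gas phase to the SMD (solvation model based on density) continuum model of acetonitrile at B3LYP-D3(BJ)/def2-SVP, in electronic energy, moves the barrier, counted from the reactant at its lowest located minimum, by 0.3 kcal/mol, which counts as about the same. Going from the gas phase to a conductor-like polarizable continuum model of toluene at B3LYP-D3(BJ)/def2-SVP, in electronic energy, moves the barrier, counted from the reactant at its lowest located minimum, by 0.1 kcal/mol, which counts as about the same, and going from the gas phase to the SMD (solvation model based on density) continuum model of toluene at B3LYP-D3(BJ)/def2-SVP, in electronic energy, moves the barrier, counted from the reactant at its lowest located minimum, by 0.0 kcal/mol, which counts as about the same.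

That leaves where the step leads. The path closes with a -4.5 kcal/mol reaction energy in electronic energy between the minima at the two ends of the path at ωB97M-V/def2-TZVP//B3LYP-D3(BJ)/def2-SVP in the gas phase. The calculation also has a -4.4 kcal/mol reaction energy in electronic energy between the separate, relaxed molecules of the two sides at ωB97M-V/def2-TZVP//B3LYP-D3(BJ)/def2-SVP in the gas phase. Beside these stands a 2.3 kcal/mol reaction energy in electronic energy between the minima at the two ends of the path at B3LYP-D3(BJ)/def2-SVP in the gas phase. The blind forecast of -18.0 kcal/mol for the reaction energy in electronic energy between the separate, relaxed molecules of the two sides at ωB97M-V/def2-TZVP//B3LYP-D3(BJ)/def2-SVP in the gas phase was 13.6 kcal/mol too low.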